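`FC(F)(F)[C:2]1=[C:3](c2ncco2)[C@@H:5]2CC[C@H:7]1[C:8]2=[O:1]`

A trifluoromethyl group sits on C2 and an oxazole ring on C3; these two carbons share a double bond, with C2 bonded to C7 and C3 bonded to C5, and C5 and C7 are the bridgehead carbons of a bicyclic ketone: `FC(F)(F)[C:2]1=[C:3](c2ncco2)[C@@H:5]2CC[C@H:7]1[C:8]2=[O:1]>>[O+:1]#[C-:8].FC(F)(F)[C:2]1=[CH:7]CC[CH:5]=[C:3]1c1ncco1`.

The step drawn here, read from left to right, is a cheletropic loss of carbon monoxide from a cyclic ketone to a diene.

The reactant has a six-membered carbon ring made up of C2, C3, C5, two methylene carbons and C7. The carbonyl carbon C8 spans this ring as a one-atom bridge between C5 and C7. C5 and C7 each carry one hydrogen. The oxazole ring is joined to C3 through the carbon that lies between its nitrogen and its oxygen. Two bonds break: C5-C8 and C7-C8. C8 and O1 leave as carbon monoxide, drawn with a triple bond between them, a positive formal charge on O1 and a negative formal charge on C8. In the six-membered ring, C5-C3 rises to a double bond and C2-C7 rises to a double bond, while C3-C2 drops to a single bond. The organic product is a cyclohexadiene. C5 and C7 are the two ends of its diene, and C2 and C3 are the inner carbons.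

Barriers are heights above the reactant at its lowest located minimum; all barriers rest on electronic energies from B3LYP-D3(BJ)/def2-SVP; a solvent model enters by single points alone, on the geometries optimised in the gas phase. For this step a barrier of 35.0 kcal/mol in the gas phase stands beside one of 36.4 kcal/mol in a conductor-like polarizable continuum model of acetonitrile, a shift of +1.4 kcal/mol with the change of medium. Looking at all 453 counted steps of this class, a median shift of +1.9 kcal/mol is found, and a span of +1.0 kcal/mol to +2.4 kcal/mol for eight of ten; this step, itself counted, lies within that span. Turning to a further step of this class, the estimate of the barrier in the conductor-like model of acetonitrile is the value in the gas phase plus 1.9 kcal/mol, the margin being 0.9 kcal/mol, the farthest that the span runs from its median; that margin is on the change of medium alone. Carried out on this step, the rule gives 35.0 kcal/mol plus 1.9 kcal/mol, that is 36.9 kcal/mol, and the calculation in the conductor-like model of acetonitrile has 36.4 kcal/mol, and that leaves 0.5 kcal/mol, inside the margin; without the 1.9 kcal/mol of the rule the gap is 1.4 kcal/mol.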